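In `C[C:3](=O)[CH:1](N)N[CH:4]=[O:5]>>C[C:3](=O)[O:5][CH:4]1N[CH:1]1N` the bonds to be made are C1-C4 and C3-O5, and the bond to be broken is C1-C3. In this step, as in every member of its class, a carbon-carbon bond forms, a carbon-oxygen bond forms, a carbon-carbon bond breaks and a carbon-oxygen double bond becomes a single bond; the members are steps that start from one molecule, all from two public data sets and recomputed here. Membership goes by the changing bonds and by which of them share an atom, not by what else the molecule bears; the largest member has 10 non-hydrogen atoms.

What is the reactant? It is an open chain with a ketone at one end and a formamide at the other. C3 is the ketone carbon, and it carries a methyl group. C1, its neighbour in the chain, carries one hydrogen, an amino group and the chain nitrogen. That nitrogen bears one hydrogen and links C1 to C4, the formyl carbon, which carries one hydrogen and the double bond to O5.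

What changes at the reacting atoms? C1 exchanges C3 for C4 as a bonding partner, and C3 exchanges C1 for O5. C4-O5 drops to a single bond. At the saddle point the reacting atoms C1, C3, O5 and C4 form a ring of four atoms.

What is new in the product? It holds a three-membered ring of C1, C4 and the nitrogen that linked them. C1 bears the amino group and one hydrogen, C4 bears one hydrogen and O5, and O5 is the ester oxygen of an acetate whose carbonyl carbon is C3.

Counted from the minimum at the reactant end of the path: electronic energies, gas phase, geometries from B3LYP-D3(BJ)/def2-SVP throughout. The barrier of this step: 90.9 kcal/mol at B3LYP-D3(BJ)/def2-SVP; 93.0 kcal/mol at ωB97M-V/def2-TZVP; the move, +2.1 kcal/mol. Its class, 119 steps computed alike, has a median of -0.3 kcal/mol for that change, with eight of ten from -3.0 kcal/mol to +3.2 kcal/mol: this step lies inside that span. The class's median move is small, -0.3 kcal/mol, so it is the allowance that counts; the barrier at ωB97M-V/def2-TZVP of a next step computed alike is estimated by its barrier at B3LYP-D3(BJ)/def2-SVP with the class's median added, give or take 3.5 kcal/mol: of the steps counted, eight of ten or more bear that out. This step's own two misses: 2.1 kcal/mol with nothing added, 2.4 kcal/mol with the median added (90.6 kcal/mol against 93.0 kcal/mol); the second is within the allowance; for this one step adding the median widens the miss. This step is one of the 119 steps counted.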